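Which bonds does the step `Clc1cccc([C:4]#[CH:8])c1.C[S:1][OH:6]>>C[S@:1]([C:4](c1cccc(Cl)c1)=[CH2:8])=[O:6]` make and break, and what stands at the reacting atoms on each side? C8-H6 and C4-S1 have to be made, and O6-H6 has to be broken. As drawn, from left to right, this step is a syn addition of a sulfenic acid to an alkyne over five centres, giving the vinyl sulfoxide. On the left stands `[CH:8]#[C:4]c1cccc(Cl)c1`, a terminal alkyne: C4 carries a benzene ring, C8 carries one hydrogen, and a chlorine atom stands on the ring meta to the alkyne. Its partner is `C[S:1][OH:6]`, in which S1 carries a methyl group and O6, and O6 carries H6. On the right stands one molecule, `[CH2:8]=[C:4](c1cccc(Cl)c1)[S@@:1](C)=[O:6]`. S1 ends on C4, the alkyne carbon that bears the ring, and H6 passes from O6 to C8, the terminal carbon, which becomes a methylene end with two hydrogens. C8-C4 is triple in the alkyne and double in the product. In the product, S1 carries the methyl group, C4 and O6, and the sulfur-oxygen bond, single in the acid, is drawn double. S1 is a stereocentre there, and the drawing gives it one configuration. C4 has three neighbours in the product: the ring carbon, C8 and S1.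

All energies are electronic energies in the gas phase; reaction energies are differences between the separate, relaxed molecules of the two sides; one set of geometries, optimised at B3LYP-D3(BJ)/def2-SVP, serves both levels. This step's reaction energy is -18.9 kcal/mol at B3LYP/def2-SVP and -27.0 kcal/mol at B3LYP-D3(BJ)/def2-SVP: the reaction energy shifts by -8.1 kcal/mol. For this class (289 counted steps), the shift has its median at -7.2 kcal/mol; -9.7 kcal/mol to -5.6 kcal/mol holds eight of ten; among those counted, this step lies inside that span. On a further step of the class, its reaction energy at B3LYP/def2-SVP less 7.2 kcal/mol stands for the one at B3LYP-D3(BJ)/def2-SVP, give or take 2.5 kcal/mol, that span's farthest reach from its median; what the margin covers is the shift's spread among the counted steps, not the error of either level. On this step: -18.9 kcal/mol less 7.2 kcal/mol gives -26.1 kcal/mol; at B3LYP-D3(BJ)/def2-SVP the calculation gives -27.0 kcal/mol; the two values lie 0.9 kcal/mol apart, inside the margin.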